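Two molecules meet in this step. One is `CO[CH:7]=[C:1]=O`, a ketene: C7 carries a methoxy group and a hydrogen, and C1 next to it holds the ketene oxygen. The other is `COC(=O)OC[CH:6]=[O:2]`, an aldehyde: C6 carries a hydrogen and O2, and the methylene group on C6 leads through an oxygen to a methyl carbonate.

What must change to reach `COC(=O)OC[C@H:6]1[O:2][C:1](=O)[C@H:7]1OC`? The product has a four-membered ring of three carbons and one oxygen. C7-C6 forms as a new bond, and C1-O2 closes the ring. C7-C1 drops to a single bond, and so does C6-O2. The methoxy group stays on C7, the carbonate arm stays on C6, and C1 keeps its outer oxygen as a carbonyl.

Where do the structures of this path come from? The saddle point and the minima on both sides were optimised at B3LYP-D3(BJ)/def2-SVP. Every other level here is a single point on those geometries.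

How high is the barrier to this ring closure? What follows is electronic energy at B3LYP-D3(BJ)/def2-SVP in the gas phase wherever nothing else is named, with each barrier counted from the separated molecules. The ketene and the aldehyde face a barrier in electronic energy above the separated molecules at B3LYP-D3(BJ)/def2-SVP in the gas phase that comes to 6.7 kcal/mol.

What do the other levels make of this saddle point? The first single point brings a barrier in electronic energy above the separated molecules at M06-2X/6-311+G(d,p)//B3LYP-D3(BJ)/def2-SVP in the gas phase that comes to 14.3 kcal/mol. With the second comes a barrier in electronic energy above the separated molecules at M06-2X/6-31G(d)//B3LYP-D3(BJ)/def2-SVP in the gas phase that comes to 10.9 kcal/mol. The third, from another functional, yields a barrier in electronic energy above the separated molecules at PBE0-D3(BJ)/def2-SVP//B3LYP-D3(BJ)/def2-SVP in the gas phase that comes to 5.9 kcal/mol.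

And the two ends of the step, the separated ketene and aldehyde on one side and the separated ring product on the other: how do they lie at each level? For the level of the optimisation, the calculation has a reaction energy of -42.8 kcal/mol in electronic energy between the separate, relaxed molecules of the two sides at B3LYP-D3(BJ)/def2-SVP in the gas phase. The first single point carries a reaction energy of -42.5 kcal/mol in electronic energy between the separate, relaxed molecules of the two sides at M06-2X/6-311+G(d,p)//B3LYP-D3(BJ)/def2-SVP in the gas phase. The second carries a reaction energy of -48.1 kcal/mol in electronic energy between the separate, relaxed molecules of the two sides at M06-2X/6-31G(d)//B3LYP-D3(BJ)/def2-SVP in the gas phase. The third carries a reaction energy of -50.7 kcal/mol in electronic energy between the separate, relaxed molecules of the two sides at PBE0-D3(BJ)/def2-SVP//B3LYP-D3(BJ)/def2-SVP in the gas phase.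

How large is each shift of the barrier, then, and in which direction? The single points are taken in the order used so far, each set against the level of the optimisation. Going from B3LYP-D3(BJ)/def2-SVP to M06-2X/6-311+G(d,p)//B3LYP-D3(BJ)/def2-SVP, in electronic energy in the gas phase, raises the barrier, counted from the separated molecules, by 7.6 kcal/mol. For the second single point, going from B3LYP-D3(BJ)/def2-SVP to M06-2X/6-31G(d)//B3LYP-D3(BJ)/def2-SVP, in electronic energy in the gas phase, raises the barrier, counted from the separated molecules, by 4.2 kcal/mol. Finally, going from B3LYP-D3(BJ)/def2-SVP to PBE0-D3(BJ)/def2-SVP//B3LYP-D3(BJ)/def2-SVP, in electronic energy in the gas phase, moves the barrier, counted from the separated molecules, by 0.8 kcal/mol, which counts as about the same.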